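The forecaster saw the structures, the bonds that change, the level and the medium, and it saw no number of the calculation. The step before it was `Fc1ccc([NH2+:4][BH3-:1])cc1.COC[CH:2]=[O:5]>>Fc1ccc([NH:4][BH2:1])cc1.COC[CH2:2][OH:5]`. The step drawn here, read from left to right, is a transfer of two hydrogens from an amine borane to a carbonyl group. Partner A is `[BH3-:1][NH2+:4]c1ccc(F)cc1`, which bears B1, H4, N4 and H1, and partner B is `COC[CH:2]=[O:5]`, which bears C2 and O5. In partner A, B1 carries H1, N4 carries H4, and a fluorophenyl group stands on N4. In partner B, C2 is double-bonded to O5, and a methoxymethyl group stands on C2. H4-O5 and H1-C2 form; H4-N4 and B1-H1 break. H4 thus passes from N4 to O5, H1 passes from B1 to C2, and C2-O5 drops to a single bond.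

The forecaster reasoned that the fluorophenyl group would withdraw electron density and make H4-N4 more acidic. It reasoned that the methoxymethyl group would withdraw inductively and leave C2 a good hydride acceptor. The forecaster concluded that an activated aldehyde and an acidified partner A should lower the barrier above the complex. It reasoned that the proton would follow the hydride once negative charge built on O5, so H4 should still stand closer to N4 than to O5 at the transition state. H4-N4 was expected to be moderately stretched. The forecaster expected a central transition state, with the breaking and forming bonds partly developed and the whole roughly balanced between reactant and product.

The calculation now takes over. The path runs in one stage, and the saddle point has a single imaginary frequency of 630i cm-1. Here the level is ωB97M-V/def2-TZVP//B3LYP-D3(BJ)/def2-SVP in the gas phase, energies are told in electronic energy and a barrier is measured from the complex of the two partners, save where something else is named. The calculation places the saddle point at a 13.6 kcal/mol barrier in electronic energy above the complex of the two partners at ωB97M-V/def2-TZVP//B3LYP-D3(BJ)/def2-SVP in the gas phase. The blind forecast of 17.0 kcal/mol for the barrier in electronic energy above the complex of the two partners at ωB97M-V/def2-TZVP//B3LYP-D3(BJ)/def2-SVP in the gas phase was 3.4 kcal/mol too high. For the whole step, the computed result is a reaction energy of -23.2 kcal/mol in electronic energy between the minima at the two ends of the path at ωB97M-V/def2-TZVP//B3LYP-D3(BJ)/def2-SVP in the gas phase.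

The frontier orbitals of the two partners come next, with the HOMO of partner B at -6.8 eV at B3LYP-D3(BJ)/def2-SVP and the LUMO of partner A at -1.2 eV at B3LYP-D3(BJ)/def2-SVP. The gap from the HOMO of partner B to the LUMO of partner A at B3LYP-D3(BJ)/def2-SVP, 5.6 eV, is smaller than the gap from the HOMO of partner A to the LUMO of partner B at B3LYP-D3(BJ)/def2-SVP, 6.2 eV. Bringing the partners into their saddle-point shapes has a price: the electronic distortion energy of partner B at B3LYP-D3(BJ)/def2-SVP in the gas phase, 13.0 kcal/mol, is smaller than that of partner A, 16.4 kcal/mol. Set against that stands an electronic interaction energy of -36.0 kcal/mol between the two distorted partners at the transition state at B3LYP-D3(BJ)/def2-SVP in the gas phase.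

The geometry of the proton transfer is the next question. N4 starts with an H4-N4 distance of 1.03 Å at the reactant end of the path, and the saddle point has an H4-N4 distance of 1.13 Å at the transition state. The forecast of 1.15 Å for H4-N4 was 0.02 Å too long, which counts as a hit. At the receiving end, O5 finishes with an H4-O5 distance of 0.97 Å at the product end of the path, and the saddle point has an H4-O5 distance of 1.39 Å at the transition state. The forecast of 1.45 Å for H4-O5 was 0.06 Å too long, which counts as a hit. The hydride passes through a geometry of its own. H1 starts on B1 with a B1-H1 distance of 1.23 Å at the reactant end of the path, and the saddle point has a B1-H1 distance of 1.35 Å at the transition state. At C2, the same structure has an H1-C2 distance of 1.43 Å, and the product end has an H1-C2 distance of 1.11 Å at the product end of the path.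

Electron counts give a second view of the same structure. The bond orders are of Wiberg's kind, in the IAO basis and the charges are IAO charges, at B3LYP-D3(BJ)/def2-SVP. The charges place B1 with a charge of -0.34 e at the reactant end of the path and B1 with a charge of -0.18 e at the transition state. Its departing hydrogen shows H1 with a charge of -0.05 e at the reactant end of the path and H1 with a charge of 0.03 e at the transition state. Among the bonds that the transfers make and break, the optimised structure has H4-N4 with a bond order of 0.61 and H4-O5 with a bond order of 0.27. The hydride's two bonds stand at B1-H1 with a bond order of 0.55 and H1-C2 with a bond order of 0.38. The heavy-atom framework has C2-O5 with a bond order of 1.41 and B1-N4 with a bond order of 0.87.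

How far has each bond come? On the proton side, H4-N4 has made 27% of its change in bond order, and H4-O5 has made 28% of its change in bond order. At the transition state, H4-O5 and H4-N4 are about equally far along. On the hydride side, B1-H1 has made 43% of its change in bond order at the transition state, and H1-C2 has made 41% of its change in bond order. At the transition state, B1-H1 and H1-C2 are about equally far along. Between the two breaking bonds, at the transition state, B1-H1 is further along than H4-N4. For the step as a whole, on average the four forming and breaking bonds stand at 35% of their change in bond order at the transition state, and the calculation reports a synchronicity of 0.86 at the transition state. The blind forecast that the transition state would be central does not hold: the transition state is early.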